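`CC(=O)[C:3]#[N+:4][S-:7].C/[N:6]=[CH:8]/CCC#N`

Which bonds have to be made and broken among C3, N4, S7, N6 and C8? You can read them off the labels: `CC(=O)[C:3]#[N+:4][S-:7].C/[N:6]=[CH:8]/CCC#N>>CC(=O)[C:3]1=[N:4][S:7][N:6](C)[C@@H:8]1CCC#N`. As drawn, from left to right, this step is a 1,3-dipolar cycloaddition of a nitrile sulfide to an imine. This way round is one of two ways in which these two partners could add; calculation alone does not settle which way such partners take in an experiment. Start with the left side: what does the nitrile sulfide carry? C3 bears an acetyl group and is triple-bonded to N4. N4 has a formal positive charge, and S7, bonded to it, has a formal negative charge. And its partner? The imine has a double bond between N6 and C8, with a methyl group on N6. C8 bears a hydrogen and a chain of two methylene units ending in a cyano group. Now look at the right side, where you find one molecule, a five-membered ring. What closes it? C3-C8 forms, and S7-N6 forms. Which bonds are gone? None is lost outright: you find C3-N4 drawn as a double bond on the product side, and C8-N6 drops to a single bond. The product carries no formal charge. C8 is now a stereocentre, drawn as a single configuration, and its four substituents are C3, N6, the hydrogen and the chain. By reaction energy is meant the difference between the separate, relaxed molecules of the two sides; the energies are electronic, in the gas phase; the geometries come from B3LYP-D3(BJ)/def2-SVP and stay the same at both levels. This step's reaction energy is -35.0 kcal/mol at B3LYP-D3(BJ)/def2-SVP and -44.9 kcal/mol at ωB97M-V/def2-TZVP: the reaction energy shifts by -9.9 kcal/mol. Within the class, over 69 counted steps, shifts run from -6.8 kcal/mol to -4.4 kcal/mol in eight cases of ten, with a median of -5.4 kcal/mol; this step, not one of those counted, lies under that span. With a further step of this class in hand, the reaction energy at ωB97M-V/def2-TZVP is estimated as the one at B3LYP-D3(BJ)/def2-SVP less 5.4 kcal/mol; 1.4 kcal/mol is the margin (how far that span reaches from its median); such a margin covers the move from one level to the other and says nothing of the error left at the second. Applied to this step, the rule turns -35.0 kcal/mol into -40.4 kcal/mol (less 5.4 kcal/mol); the calculation at ωB97M-V/def2-TZVP has -44.9 kcal/mol, a gap of 4.5 kcal/mol, outside the margin.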